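The question is which bonds change between the two sides of this step, and where the step stands among the steps of its class. In the diazo compound `Clc1ccc([CH:5]=[N+:2]=[N-:4])cc1`, C5 bears one hydrogen and a benzene ring with a chlorine para to C5; C5 is doubly bonded to N2, which carries the formal positive charge, and the terminal N4 carries the formal negative charge. In the partner `N#CC[C:1]#[CH:8]`, a terminal alkyne, C8 bears one hydrogen and C1 bears a methylene group that ends in the cyano group. The right-hand side is a single molecule, `N#CC[C:1]1=[CH:8][C@H:5](c2ccc(Cl)cc2)[N:2]=[N:4]1`, with a five-membered ring of C1, C8, C5, N2 and N4 and no formal charges.

As drawn, from left to right, this step is a 1,3-dipolar cycloaddition of a diazo compound to an alkyne.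

Two new bonds form: C5-C8 joins the diazo carbon to the terminal alkyne carbon, and N4-C1 joins the terminal nitrogen to the alkyne carbon that bears the methylene group. C5-N2 drops to a single bond, and C8-C1 drops to a double bond. No bond between the labelled atoms is gone outright, and every atom of the two reactants stands in the product. In the ring, C5 has four single bonds, to its hydrogen, the chlorinated benzene ring, N2 and C8, and it is drawn as a stereocentre of one defined configuration. C1 bears the methylene group with its cyano group, C8 bears its hydrogen, and N2 and N4 bear no substituent.

All energies are electronic energies in the gas phase; reaction energies are differences between the separate, relaxed molecules of the two sides; both levels are run on one set of geometries, from B3LYP-D3(BJ)/def2-SVP.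

The reaction energy of this step is -52.1 kcal/mol at B3LYP-D3(BJ)/def2-SVP, -47.8 kcal/mol at B3LYP-D3(BJ)/def2-TZVP; that is a shift of +4.3 kcal/mol.

Among the 479 steps counted for this class, the shift has its median at +5.4 kcal/mol; +4.5 kcal/mol to +7.5 kcal/mol holds eight of ten; among those counted, this step lies under that span.

On a further step of the class, the estimate of the reaction energy at B3LYP-D3(BJ)/def2-TZVP is the value at B3LYP-D3(BJ)/def2-SVP plus 5.4 kcal/mol, give or take 2.1 kcal/mol (how far that span reaches from its median); the margin is on the shift between the two levels alone, not on how accurate either level is.

Applied to this step, the rule turns -52.1 kcal/mol into -46.7 kcal/mol (plus 5.4 kcal/mol); the calculation at B3LYP-D3(BJ)/def2-TZVP has -47.8 kcal/mol; the two values lie 1.1 kcal/mol apart, inside the margin; a step beyond the span's end nearer the median can still lie inside the margin, which is the span's longer side. This step's reaction energy is better taken from ωB97M-V/def2-TZVP, which on the same geometries gives -56.2 kcal/mol.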